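A: The forecaster reasoned that the hydroxyl oxygen would have to travel across a small ring of reacting atoms. Here is the molecule, `N#[C:2]/[C:5](N)=[CH:9]\[OH:6]`. A cyano group and an amino group stand on C5, and the hydroxyl group stands on C9.

B: What has to happen to reach `C#CN` and `N#CO`?

A: O6-C2 forms, C5-C2 breaks and C9-O6 breaks. The reacting atoms C2, C5, C9 and O6 close a ring of four atoms at the saddle point.

B: How did the forecaster get from that to a barrier?

A: The forecaster argued that a reorganisation of four centres in a single event should be costly, since two sigma bonds would be given up for one sigma bond and one pi bond. It reasoned that the angles at C2 would be forced away from what a cyano carbon wants. Against that, the forecaster thought that the cyano group could offer a second pi system, so that the full penalty of a four-centre process might be avoided. It also reasoned that the drawn arrangement about the double bond would already bring O6 close to C2, so that turning the groups should cost next to nothing. The amino group was expected to help C5 as the cyano group leaves.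

B: And the place of the saddle point along the way?

A: The forecaster judged that the two fragments would lie above the starting enol in energy, so that the transition state should come late. From that the forecaster inferred that the breaking bond from C9 to oxygen would be strongly stretched, and that the forming bond from oxygen to C2 would be somewhat shorter than the breaking one.

B: Then to the computed geometry. Where does the bond from C9 to the oxygen begin?

A: The optimised reactant has a C9-O6 distance of 1.36 Å at the reactant end of the path. At the saddle point the calculation finds a C9-O6 distance of 1.98 Å at the transition state. On this length, the forecast of 1.95 Å for C9-O6 came out 0.03 Å too short, which counts as a hit.

B: And the new bond to the cyano carbon?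

A: The same structure shows an O6-C2 distance of 1.47 Å, against an O6-C2 distance of 1.28 Å at the product end of the path. The blind forecast of 1.85 Å for O6-C2 at the transition state came out 0.38 Å too long.

B: What about the carbon-carbon bond that is to be cut?

A: In the calculation it goes from a C5-C2 distance of 1.44 Å at the reactant end of the path to a C5-C2 distance of 1.56 Å at the transition state.

B: Lengths are one measure. How far have the bonds come electronically?

A: A word on the measure: the charges are IAO charges and the bond orders are of Wiberg's kind, in the IAO basis, at B3LYP-D3(BJ)/def2-SVP. By that count, C9-O6 has made 64% of its change in bond order at the transition state, and O6-C2 has made 63% of its change in bond order.

B: And C5-C2?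

A: C5-C2 has made 27% of its change in bond order. As for the sequence, along the path C5-C2 lags behind C9-O6, while along the path O6-C2 and C9-O6 change together.

B: Which motion carries the molecule over the top?

A: The saddle point has a single imaginary frequency of 537i cm-1, and C9-O6 makes up 69% of the stretching of the three forming and breaking bonds in the imaginary mode.

B: Where does that place the transition state overall?

A: On average the three forming and breaking bonds stand at 52% of their change in bond order at the transition state. Regarding its position, the blind forecast that the transition state would be late does not hold: this is a central transition state.

B: Now the energies. What convention applies?

A: This one: unless something else is named, an energy here is an electronic energy at ωB97M-V/def2-TZVP on geometries from B3LYP-D3(BJ)/def2-SVP in the gas phase, and a barrier is counted from the minimum at the reactant end of the path. Going from one end to the other costs a reaction energy in electronic energy between the minima at the two ends of the path at ωB97M-V/def2-TZVP//B3LYP-D3(BJ)/def2-SVP in the gas phase that comes to 35.7 kcal/mol.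

B: How high is the climb?

A: The computed path has a barrier in electronic energy above the minimum at the reactant end of the path at ωB97M-V/def2-TZVP//B3LYP-D3(BJ)/def2-SVP in the gas phase that comes to 89.8 kcal/mol. For the height, the blind forecast of 52.0 kcal/mol for the barrier in electronic energy above the minimum at the reactant end of the path at ωB97M-V/def2-TZVP//B3LYP-D3(BJ)/def2-SVP in the gas phase came out 37.8 kcal/mol too low.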